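Question: for the reaction `C[C:8](O)=[O:1].C#[C:9][C:7](=O)[OH:5]>>C#[C:9][C:8](C)(O)[OH:1].O=[C:7]=[O:5]`, describe how the changing bonds develop along the computed path, locate the transition state, and give the barrier.

Answer. Start from the drawn structures. In `C[C:8](O)=[O:1]`, C8 is a carboxyl carbon: it carries a methyl group, a hydroxyl group and the doubly bonded oxygen O1. In `C#[C:9][C:7](=O)[OH:5]`, C9 is one carbon of a terminal alkyne and is joined directly to the carboxyl carbon C7, which bears a carbonyl oxygen and the hydroxyl oxygen O5 with its hydrogen H5. The products are `C#[C:9][C:8](C)(O)[OH:1]` and `O=[C:7]=[O:5]`. In the product that contains C8, this carbon holds the alkynyl group, the methyl group and two hydroxyl groups, one of them built from O1 and H5.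

Comparing the two sides gives the bond changes. C8-C9 forms and O1-H5 forms. C7-C9 breaks and O5-H5 breaks. C8-O1 drops to a single bond, and C7-O5 rises to a double bond. The atoms C8, C9, C7, O5, H5 and O1 are linked in a closed chain by these bonds, and at the transition state the reacting atoms form a ring of six atoms.

Three things remain open. Is the hydrogen handed over in a separate stage from the carbon changes, or does everything happen in a single passage? Where on the path does the transition state lie? How high is it?

Two conventions come next: the bond orders are of Wiberg's kind, in the IAO basis, and energies are given in electronic energy at B3LYP-D3(BJ)/def2-SVP in the gas phase, unless something else is named, and a barrier is counted from the complex of the two partners.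

At the reactant end, look at where H5 stands between its two oxygens and at the distance from C9 to each carboxyl carbon: 3% into the stretch of the path in which the bonds change, the electronic energy at B3LYP-D3(BJ)/def2-SVP in the gas phase stands at 20.1 kcal/mol above the complex of the two partners; C8-C9 is 2.33 Å long (bond order 0.07), O1-H5 is 1.50 Å long (0.18), C7-C9 is 1.49 Å long (0.96), O5-H5 is 1.01 Å long (0.68).

On the number of stages, along the path the bonds change in one stage. Within that passage the sequence of hydrogen transfer and carbon-carbon cleavage can be stated: along the path C7-C9 lags behind O5-H5, and along the path O1-H5 changes before C7-C9. The markers for the two bonds to H5 are these: O5-H5 reaches half of its change at 29% of the stretch of the path in which the bonds change, and O1-H5 reaches half of its change at 29% of that stretch. For the bond that releases carbon dioxide, C7-C9 reaches half of its change at 50% of that stretch.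

As for the saddle point, the transition state comes at 42% of that stretch, and judged by how far the bond changes have come, the transition state is central. The hydrogen there can be set against the departing carbon: at the transition state, C7-C9 is less advanced than O5-H5.

The height of this point comes out as a barrier of 47.5 kcal/mol in electronic energy above the complex of the two partners at B3LYP-D3(BJ)/def2-SVP in the gas phase. A single-point energy on the same geometry yields a barrier of 51.4 kcal/mol in electronic energy above the complex of the two partners at ωB97M-V/def2-TZVP//B3LYP-D3(BJ)/def2-SVP in the gas phase.

Finally, at the product end, look at the same four contacts again, above all at the separation of C7 from C9 and at the position of the former H5 on O1: 99% into the stretch of the path in which the bonds change, the electronic energy at B3LYP-D3(BJ)/def2-SVP in the gas phase stands at 19.8 kcal/mol above the complex of the two partners; C8-C9 is 1.52 Å long (bond order 0.95), O1-H5 is 0.98 Å long (0.78), C7-C9 is 2.40 Å long (0.06), O5-H5 is 1.70 Å long (0.08).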